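When the three-carbon chain passes from nitrogen to oxygen, does it let go of nitrogen or take hold of oxygen first? The step as drawn is `C[N@+:5](c1c(F)c(F)c(F)c(F)c1F)([CH2:8][C:4]#[CH:7])[O-:3]>>C[N:5](c1c(F)c(F)c(F)c(F)c1F)[O:3][CH:7]=[C:4]=[CH2:8]`. As drawn, from left to right, this step is a [2,3] shift of propargylamine N-oxides to O-allenyl hydroxylamines.

N5 carries four groups: a methyl group, a pentafluorophenyl ring, O3 and the methylene carbon C8. C8 is joined to C4, and C4 is triply bonded to the terminal carbon C7. The five fluorine atoms stand on the ring attached to N5, the nitrogen that loses the chain. In the product, O3 is bound to C7, the far end of the chain, and N5 keeps its methyl group and its ring. C7-O3 forms and C8-N5 breaks. C4-C8 gains double-bond character, and C7-C4, triple in the reactant, is double in the product.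

How long are the two reacting bonds at the saddle point? The path starts from C8-N5 measuring 1.55 Å at the reactant end of the path and ends with C7-O3 measuring 1.38 Å at the product end of the path. Between these two ends, the optimised structure has 2.61 Å for C7-O3 and 2.05 Å for C8-N5 at the transition state.

How far has each bond come in electronic terms? In the following, by bond order is meant the Wiberg bond order in the IAO basis, by charge the IAO charge, at B3LYP-D3(BJ)/def2-SVP. The saddle point has a bond order of 0.13 for C7-O3 at the transition state and a bond order of 0.43 for C8-N5. C7-O3 has covered 12% of the way to its product bond order, and C8-N5 has covered 50% of the way to its product bond order. C8-N5 is further along than C7-O3 at the transition state. The two forming and breaking bonds have made 31% of their change in bond order on average at the transition state, with a synchronicity of 0.40 at the transition state. This is an early transition state.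

Does O3 keep the negative charge drawn on it on the way to this point? The path starts with O3 with a charge of -0.66 e at the reactant end of the path and reaches O3 with a charge of -0.48 e at the transition state. And what happens at C8, the carbon that is leaving N5? Its record runs from C8 with a charge of -0.17 e at the reactant end of the path to C8 with a charge of -0.27 e at the transition state.

How high is the climb to this saddle point, and where does the step end? The setting, unless another is named: enthalpy, ωB97M-V/def2-TZVP//B3LYP-D3(BJ)/def2-SVP, the gas phase; a barrier is measured from the minimum at the reactant end of the path. The calculation gives a barrier of 15.7 kcal/mol in enthalpy above the minimum at the reactant end of the path at ωB97M-V/def2-TZVP//B3LYP-D3(BJ)/def2-SVP in the gas phase. Beyond the saddle point, the step closes with a reaction energy in enthalpy between the minima at the two ends of the path at ωB97M-V/def2-TZVP//B3LYP-D3(BJ)/def2-SVP in the gas phase that comes to -27.8 kcal/mol.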